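Take the ring opening `O=[C:1]1[CH:9]=[CH:4][NH:3]1>>[H]/[N:3]=[CH:4]\[CH:9]=[C:1]=O`. How high is the barrier above the reactant, and where between the two sides does the transition state stand? The answer is wanted in the following convention. The RGD1 data set reports no path followed from this saddle point at a DFT level; it assigned the saddle point to this reaction with a trained classifier. The saddle point and the energies are the set's: electronic energies at B3LYP-D3/TZVP in the gas phase, each side as the set optimised it. Ours, at B3LYP-D3(BJ)/def2-SVP on the set's geometries, are the bond orders (Wiberg, IAO basis) and the IAO charges.

Read the drawn structures side by side. The reactant is a ring of four atoms: the carbonyl carbon C1, the two alkene carbons C9 and C4, and N3, which carries a hydrogen. The product is an open chain of the same atoms. Between the two drawings N3-C1 breaks. C1-C9 rises to a double bond, C4-C9 drops to a single bond, and N3-C4 rises to a double bond. No new bond forms, and the reacting atoms at the transition state form a ring of four atoms.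

The one bond that breaks is the place to look. How wide has the ring opened at the saddle point? The optimised structure has N3-C1 measuring 2.12 Å at the transition state. How much bonding remains between these two atoms? The analysis shows N3-C1 with a bond order of 0.41. On its share of the change: N3-C1 has made 62% of its change in bond order.

What has become of the three bonds that only change their order? At the saddle point one finds C1-C9 with a bond order of 1.30, C4-C9 with a bond order of 1.42 and N3-C4 with a bond order of 1.41.

Which side does this picture stand closer to? In the calculation this is a late transition state.

How high is the climb? The calculation gives a barrier of 22.3 kcal/mol above the reactant. What does opening the ring return? The two sides are separated by a reaction energy that comes to -12.8 kcal/mol. For closing the ring again there is a reverse barrier above the product that comes to 35.2 kcal/mol.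

Answer: a barrier of 22.3 kcal/mol above the reactant at B3LYP-D3/TZVP; a late transition state.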